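One molecule is a five-membered ring that holds a carbonyl group, two ring methylene groups and two adjacent nitrogen atoms. With its labels it is `O=C1CC[N+:3](=[CH2:9])[N-:1]1`. N1 carries the formal negative charge and stands next to the carbonyl carbon. N3 carries the formal positive charge and holds the methylene end C9 through a double bond outside the ring. The other molecule, `C/[CH:2]=[CH:7]\C=O`, is an alkene with a methyl group on C2 and a formyl group on C7.

As drawn, from left to right, this step is a 1,3-dipolar cycloaddition of an azomethine imine to an alkene.

Two bonds form, C9-C7 and N1-C2. C9-N3 drops to a single bond, and C7-C2 drops to a single bond. In the product, `C[C@H:2]1[N:1]2C(=O)CC[N:3]2[CH2:9][C@H:7]1C=O`, C2 holds the methyl group and is joined to N1, while C7 holds the formyl group and is joined to C9. N1 and N3 belong to both rings. The path discussed here runs through an endo, s-cis transition state, with the formyl group on C7 as the reference group.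

The drawings leave the energy profile of these changes open, and the discussion now turns to the calculation. For the energies, unless something else is named, barriers are counted from the complex of the two partners and given in electronic energy, in the gas phase, at B3LYP-D3(BJ)/def2-SVP. Throughout, bond orders are Wiberg bond orders in the IAO basis. Along the path the bonds change in one stage.

Where does the transition state lie? 48% of the stretch of the path in which the bonds change lies before the transition state. How far have the bond changes come at that place? Judged by how far the bond changes have come, the transition state is early. The atoms to watch are C9 and C7 in one pair, N1 and C2 in the other: at 48% of the stretch of the path in which the bonds change, the electronic energy at B3LYP-D3(BJ)/def2-SVP in the gas phase is 11.8 kcal/mol above the complex of the two partners, with C9-C7 at 2.22 Å (bond order 0.35), N1-C2 at 2.05 Å (0.44).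

How high is the step at its saddle point? The calculation gives a barrier that comes to 11.8 kcal/mol above the complex of the two partners, in electronic energy at B3LYP-D3(BJ)/def2-SVP in the gas phase. Beside it stands a barrier that comes to 14.0 kcal/mol above the complex of the two partners, in electronic energy at ωB97M-V/def2-TZVP//B3LYP-D3(BJ)/def2-SVP in the gas phase.

Then the same two pairs, C9 with C7 and N1 with C2, are the ones to read again: at 75% of the stretch of the path in which the bonds change, the electronic energy at B3LYP-D3(BJ)/def2-SVP in the gas phase is 1.8 kcal/mol below the complex of the two partners, with C9-C7 at 1.86 Å (bond order 0.74), N1-C2 at 1.71 Å (0.79).

The path goes on beyond the point at 75% of that stretch: the energy there is still 25.1 kcal/mol above the minimum at the product end of the path. The step comes with a reaction energy of -26.9 kcal/mol between the minima at the two ends of the path, in electronic energy at B3LYP-D3(BJ)/def2-SVP in the gas phase.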